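In `Brc1ccc[n:3]c1.C[C:9](=[O:7])[O:6][OH:4]>>Brc1ccc[n+:3]([O-:4])c1.C[C:9]([OH:7])=[O:6]`, the groups on and next to the reacting atoms can be read off directly: N3 carries no substituent and has a hydrogen-bearing ring carbon on each side, while O4 carries H4 and is joined to O6, which is bonded to the carbonyl carbon C9. The step drawn here, read from left to right, is an oxidation of a pyridine at nitrogen to its N-oxide by a peracid. One molecule is a pyridine, a six-membered ring in which bromine sits on the ring carbon adjacent to one of the two neighbours of N3. The other is the peracid, whose C9 bears a methyl group, a double bond to O7 and a single bond to O6. N3-O4 forms and O4-O6 breaks. O4-H4 breaks and H4-O7 forms, with H4 passing from O4 to O7. C9-O7 drops to a single bond, and O6-C9 rises to a double bond. In the products, N3 bears a formal positive charge and O4 a formal negative charge, and O6 is the carbonyl oxygen of acetic acid. Nothing was optimised in a solvent model: the gas-phase geometries are kept, and the energy in such a model is computed on them as they are; each barrier stands above the separated molecules; the barriers told here are electronic energies, all at B3LYP-D3(BJ)/def2-SVP. For this step the calculation gives a barrier of 14.4 kcal/mol in the gas phase and of 11.8 kcal/mol in a conductor-like polarizable continuum model of toluene: a change of -2.6 kcal/mol. Across the 57 steps counted in this class, the same change of medium shifts the barrier by -2.4 kcal/mol in the median, and by -2.8 kcal/mol to -1.7 kcal/mol in eight of ten; this step, itself counted, lies within that span. When a further step of the class is taken up, the estimate of the barrier in the conductor-like model of toluene is the value in the gas phase less 2.4 kcal/mol, plus or minus 0.7 kcal/mol (so far does the span reach from its median); the margin is on the shift alone, not on how true the continuum model is. For the step at hand, 14.4 kcal/mol less 2.4 kcal/mol gives 12.0 kcal/mol, beside 11.8 kcal/mol computed in the conductor-like model of toluene; the two lie 0.2 kcal/mol apart, inside the margin; had nothing been taken off, 2.6 kcal/mol would lie between the two.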